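`CC[C:8]#[N+:7][S-:6].O=S(=O)(c1ccc(Cl)cc1)[C:3]#[N:5]`

Two bonds to make, C8-N5 and S6-C3, and the step as drawn is `CC[C:8]#[N+:7][S-:6].O=S(=O)(c1ccc(Cl)cc1)[C:3]#[N:5]>>CC[c:8]1[n:7][s:6][c:3](S(=O)(=O)c2ccc(Cl)cc2)[n:5]1`. No bond is drawn as breaking. C8-N7 and N5-C3 stand as triple bonds on the left, and I note them. N7 carries the formal plus charge, S6 the formal minus. C3 carries the sulfonyl group with its chlorophenyl ring. S6, N7, C8, N5 and C3 end up in one ring: `CCc1nsc(S(=O)(=O)c2ccc(Cl)cc2)n1`.

Now the one change. I set two molecules side by side: `CC[C:8]#[N+:7][S-:6]` for the ethyl member, `[CH:8]#[N+:7][S-:6]` for the hydrogen member. The sulfonyl compound is the same in both. The group that varies sits on C8, an atom that gains a bond. So I have three questions. What happens to the barrier? What happens to each new bond at the transition state? What happens at the end of the path?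

Energies come now, so I fix the terms. Energies are given in electronic energy at ωB97M-V/def2-TZVP//B3LYP-D3(BJ)/def2-SVP in the gas phase and a barrier is counted from the separated molecules, unless something else is named. I take the barrier straight away. From the hydrogen member to the ethyl member the barrier in electronic energy above the separated molecules at ωB97M-V/def2-TZVP//B3LYP-D3(BJ)/def2-SVP in the gas phase goes down by 3.8 kcal/mol, from 2.0 kcal/mol to -1.8 kcal/mol.

I write that down and move to the transition states. One term before I read them: by bond order is meant the Wiberg bond order in the IAO basis, at B3LYP-D3(BJ)/def2-SVP. Their place on the path comes first: the transition state is early in both members.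

The group stands on C8. The next bond to ask about is C8-N5. How long is it in each member? C8-N5 at the transition state of the hydrogen member, 2.34 Å, is shorter than that bond at the transition state of the ethyl member, 2.40 Å. And how far has it come? The share of its change in bond order that C8-N5 has made at the transition state of the hydrogen member, 13%, and that at the transition state of the ethyl member, 12%, are about the same. I take that as it stands.

Then the other new bond. S6 lies two bonds from C8. How long is S6-C3 in each member? S6-C3 at the transition state of the ethyl member, 2.38 Å, is shorter than that bond at the transition state of the hydrogen member, 2.48 Å. And how far has this one come? The share of its change in bond order that S6-C3 has made at the transition state of the hydrogen member, 21%, is smaller than that at the transition state of the ethyl member, 28%. Inside the ethyl member, which of the two new bonds has come further? At the transition state of the ethyl member, S6-C3 is further along than C8-N5.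

I go on to where the step ends. The reaction energy in electronic energy between the separate, relaxed molecules of the two sides at ωB97M-V/def2-TZVP//B3LYP-D3(BJ)/def2-SVP in the gas phase for the ethyl member, -65.8 kcal/mol, is higher than that for the hydrogen member, -68.2 kcal/mol. I add a second comparison of the two members. The barrier in electronic energy above the separated molecules at B3LYP-D3(BJ)/def2-SVP in the gas phase for the hydrogen member, -2.6 kcal/mol, is higher than that for the ethyl member, -6.9 kcal/mol.

I return to the transition states for one last question. Does the barrier go along with the S6-C3 distance at the transition state?

In this pair the lower barrier in electronic energy above the separated molecules at ωB97M-V/def2-TZVP//B3LYP-D3(BJ)/def2-SVP in the gas phase goes with the shorter S6-C3 distance at the transition state.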